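The drawn reaction is `Cc1ccc(COC2=C(O)O[C@@H]([C@@H](CO)[OH:2])C2=O)cc1.Cn1cc[n+:7]([C:6](C)=O)c1.CC(C)C(=O)[O-:9]>>Cc1ccc(COC2=C(O)O[C@@H]([C@@H](CO)[O:2][C:6](C)=O)C2=O)cc1.CC(C)C(=O)[OH:9].Cn1cc[n:7]c1`. In the substrate, the five-membered ring carries a side chain whose secondary carbon bears the hydroxyl oxygen O2 with its hydrogen H2. The acetyl methylimidazolium has the acetyl carbon C6 bonded to N7 of a cationic ring, and the isobutyrate bears its negative charge at O9. On the right-hand side, O2 is bonded to C6 in an ester group, the former H2 sits on O9 of a neutral acid, and N7 belongs to a neutral ring. The bonds O2-C6 and H2-O9 form, and the bonds C6-N7 and O2-H2 break. In kind, the step is an acyl transfer from an acyl imidazolium ion to an alcohol, with a carboxylate taking the proton.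

The forecaster was given the structures, the changing bonds, the method and the questions, but no number. The forecaster pictured a tightly bound ion pair on the reactant side in the gas phase. The forecaster reasoned that this pair would give up part of its stabilisation as the carboxylate's charge moved into the forming ester. The forecaster thought that bending the acyl group out of conjugation with the ring would add to that cost. The forecaster argued that the acyl imidazolium was a very reactive acyl donor with an excellent neutral leaving group. It reasoned that the overall loss of charge would be strongly downhill. The secondary alcohol should add slightly to the barrier. The forecaster assumed a nearly tetrahedral C6 in the transition state. It reasoned that such a carbon bearing a cationic nitrogen would hold C6-N7 weakly and stretch that bond. Addition and departure should be coupled. The forecaster expected O2-C6 to remain longer than a finished single bond, with attack substantial but incomplete.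

OrbMol v2 (a neural network potential) produced the structures and energies. The potential was fitted to ωB97M-V/def2-TZVPD. Electronic energies were corrected by a small network taught on related steps at the potential's target DFT level. Gas-phase electronic energy is meant, counted from the starting minimum; in that minimum the molecules form a single complex. The acyl transfer has a -4.5 kcal/mol reaction energy, between the two end minima, where the products stay together as one complex. For the climb, the calculation shows a barrier of 9.6 kcal/mol. The blind forecast of 12.0 kcal/mol for the barrier turned out 2.4 kcal/mol too high. Just one starting arrangement and conformer of the partners was followed.

The Wiberg bond orders were computed with GFN2-xTB. For the proton, this measure gives O2-H2 with a bond order of 0.30 in the transition state and H2-O9 with a bond order of 0.52. The geometries have O2-H2 at 0.99 Å at the path's start and O2-H2 at 1.28 Å in the transition state. At the receiving oxygen O9 they show an H2-O9 length of 1.14 Å at the saddle and H2-O9 at 0.98 Å at the product end. Around C6, the same measure gives C6-N7 with a bond order of 0.85 at the saddle and O2-C6 with a bond order of 0.31. On the nitrogen side of C6, the structures have C6-N7 of length 1.46 Å at the reactant end and C6-N7 at 1.50 Å in the transition structure. The forecast of 1.65 Å for C6-N7 ended up 0.15 Å too long. On the oxygen side of C6, the optimised structures hold O2-C6 at 1.38 Å in the path's last minimum and O2-C6 at 1.96 Å in the transition structure. The guess of 1.75 Å for O2-C6 ended up 0.21 Å too short. Zero-point energy is not part of the electronic energies, while a hydrogen moves in this step. The drawing leaves out a hydrogen bond from a hydroxyl hydrogen of the substrate that stays on its atom to O9, present at the start. At the end of this path the imidazole has left the carbon; a shallow tetrahedral adduct on the way is not ruled out at the reference level.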